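Start with the groups on and next to the reacting atoms in the reaction as drawn: `F[C:7]1=[C:5](Cl)[CH2:9][C:3](=[O:2])[CH2:1]1>>[O+:2]#[C-:3].F[C:7](=[CH2:1])[C:5](Cl)=[CH2:9]`. As drawn, from left to right, this step is a cheletropic loss of carbon monoxide from a cyclic ketone to a diene.

What do you have in the reactant? It is a ring of five carbon atoms, running C3, C9, C5, C7, C1 and back to C3, and C3 carries the ketone oxygen O2. Which atoms flank that carbonyl carbon? C1 and C9, two methylene groups, each bearing two hydrogens and no other substituent. The next ring atoms out are C7 and C5, joined to each other by the one carbon-carbon double bond of the ring. C7 bears fluorine and has C1 as its other ring neighbour. C5 bears chlorine and has C9 as its other ring neighbour. So there is one halogen on each carbon of that double bond, and the carbonyl carbon has none.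

Now, which bonds have to change? Two bonds break: C1-C3 and C9-C3, the two ring bonds at the carbonyl carbon. C3 leaves with O2 alone, and C3-O2 rises to a triple bond, drawn with a formal negative charge on C3 and a formal positive charge on O2. What becomes of the other four carbons? The ring is gone and they form an open chain. C1-C7 rises to a double bond, C5-C9 rises to a double bond, and C7-C5 drops to a single bond. C1 and C9 are now methylene ends, and the fluorine and the chlorine stay where they were, on C7 and C5.

Counted from the reactant at its lowest located minimum: electronic energies, gas phase, geometries from B3LYP-D3(BJ)/def2-SVP throughout. This step's barrier reads 54.3 kcal/mol at M06-2X/def2-TZVP and 56.5 kcal/mol at ωB97M-V/def2-TZVP, a move by +2.2 kcal/mol. Of its class 378 steps are computed alike: for them that move has a median of +2.4 kcal/mol, and eight of ten lie between +2.0 kcal/mol and +2.7 kcal/mol: this step lies inside that span. What to allow for on a next step of this class computed alike: 0.4 kcal/mol around the barrier at M06-2X/def2-TZVP with the class's median added, as in eight of ten or more of these steps. Held against this step: the sum, 56.7 kcal/mol, lies 0.2 kcal/mol from the barrier at ωB97M-V/def2-TZVP, 56.5 kcal/mol: inside the allowance.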